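The forecaster could see the drawn reaction and the bonds that change in it; it could see no computed energy or length. The reaction is `C[C@H](O)[C@H]1C(=O)N2[C@@H]1S/[C:6](=[CH:3]\CO)[CH:2]2.C(=O)([CH:9]=[CH2:8])OC>>[CH:9]([CH2:8][C@H:2]1/[C:6](S[C@H]2N1C([C@@H]2[C@@H](O)C)=O)=[CH:3]/CO)C(=O)OC`. The substrate holds a five-membered ring with sulfur and nitrogen, fused to a four-membered lactam. As drawn, C2 carries the unpaired electron and is bonded to the ring nitrogen and to C6, which bears the sulfur and the double bond to C3. In the methyl acrylate, C8 is the terminal carbon of the double bond and C9 bears the ester group. One new bond forms, C2-C8, and C8-C9 turns into a single bond. In the product the unpaired electron is drawn on C9.

The step is an addition of a carbon radical to an alkene that carries an acceptor group.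

The forecaster reasoned that the radical at C2 was strongly stabilised. It argued that the ring nitrogen would donate some lone-pair density to C2 although the lactam carbonyl would compete for it. The forecaster also expected allylic delocalisation through the C6-C3 double bond and, mistakenly, further delocalisation from the sulfur, which sits on the middle carbon of the allyl unit, where the singly occupied orbital essentially has a node. Much of this stabilisation should be lost on addition, which should raise the intrinsic barrier. Two factors were expected to work the other way. Polar charge transfer from a nucleophilic radical into the electron-poor acrylate should lower the barrier. The forecaster assumed that the unsubstituted terminal carbon C8 would be easy to reach. It reasoned that the barrier would include the loss of the weak contacts between the partners. A small positive free-energy correction should come on top of that. The forecaster expected the forming C2-C8 bond near the typical length for radical additions, slightly long because the partners would be polarised and the radical stabilised; the second reason is mistaken, as a stabilised radical tends to add through a later transition state with a shorter forming bond. The forecaster concluded with one figure for the free-energy barrier and one for this length.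

For all the energies that come next, numbers mean gas-phase free energy (298 K and 1 atm, low modes after Grimme), counted from the two partners' complex. The source of structures and energies is a neural network potential, OrbMol v2.

The addition comes with a -7.5 kcal/mol reaction energy between the two end minima. The climb to the transition state is a barrier of 13.7 kcal/mol; the blind guess of 14.0 kcal/mol for the barrier came out 0.3 kcal/mol too high. The start is one located arrangement of the partners, in one conformer, which need not be the lowest.

Now the geometry. The ring bond at the radical centre shows a C6-C2 length of 1.40 Å in the path's first minimum, C6-C2 measuring 1.46 Å at the transition state and C6-C2 measuring 1.53 Å at the product end. The exocyclic double bond has a C6-C3 separation of 1.37 Å in the path's first minimum, C6-C3 measuring 1.34 Å at the saddle and C6-C3 measuring 1.33 Å at the product end. In the alkene of the methyl acrylate, the calculation gives C8-C9 measuring 1.32 Å at the path's start, C8-C9 measuring 1.36 Å in the transition structure and C8-C9 measuring 1.48 Å at the end of the path.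

That leaves the new bond, with a C2-C8 separation of 1.55 Å in the path's last minimum. The computed saddle point has C2-C8 of length 2.17 Å in the transition state. The guess of 2.25 Å for C2-C8 turned out 0.08 Å too long. The potential was trained to match ωB97M-V in def2-TZVPD. Not drawn is a hydrogen bond at the start, from a hydroxyl hydrogen of the substrate to a carbonyl oxygen of the methyl acrylate.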